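How far can a forecast made from the drawn structures alone get with this step?

Let us begin with what the forecaster could see and what it could not. It had the structures, the bonds that change, the level, the medium and the question, and it had no number from the calculation. Here is the reaction as drawn: `C/[N:8]=[N+:2](\C)[N-:5]C(=O)C(F)F.[CH:4]#[CH:9]>>C[N:8]1[N:2](C)[N:5](C(=O)C(F)F)[CH:9]=[CH:4]1`. The step drawn here, read from left to right, is a 1,3-dipolar cycloaddition of an azimine to an alkyne. Partner A is `C/[N:8]=[N+:2](\C)[N-:5]C(=O)C(F)F`, which bears N2, N5 and N8, and partner B is `[CH:4]#[CH:9]`, which bears C4 and C9.

Read the drawing with me. Partner A is a chain of three nitrogens, N8, N2 and N5. N8 carries a methyl group and is double-bonded to N2, which carries a second methyl group and the formal positive charge. N5 carries the formal negative charge and the difluoroacetyl group. Partner B is bare acetylene, with C4 triply bonded to C9. Two bonds form, N8-C4 and N5-C9, and a five-membered ring closes with three nitrogens in a row. In that ring N8-N2 drops to a single bond, and C4-C9 is left as a double bond.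

Now the forecast. The forecaster reasoned that the difluoroacetyl group would pull the negative charge of N5 into the carbonyl and make N5 a much weaker nucleophile. The methyl group on N8 should leave the lone pair of that nitrogen localized. The contact from N8 to C4 should therefore be the tighter one, and N5-C9 should stay noticeably longer. The forecaster argued that acetylene would bring no activation of its own and that the fluorinated acyl group would lower the donor orbital of partner A. That lowered orbital should make the barrier higher than for a plain dipole of this kind. The forecaster judged the ring closure to be clearly exothermic. It pictured both bonds engaged at the saddle point and expected a central transition state. It guessed a figure for the barrier and for each of the two contacts.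

Now to the calculation, with geometry before energy. The optimised transition state has N8-C4 at 2.10 Å at the transition state. The forecast of 2.10 Å for N8-C4 is exactly the calculated value and counts as a hit. Across the ring sits N5-C9 at 2.19 Å. The forecast of 2.30 Å for N5-C9 is 0.11 Å longer than the calculated value and counts as a hit. For scale, the finished ring has N8-C4 at 1.40 Å at the product end of the path and N5-C9 at 1.43 Å.

A definition helps with the next question: by bond order is meant the Wiberg bond order in the IAO basis, by charge the IAO charge, at B3LYP-D3(BJ)/def2-SVP. How far have the bonds come? The saddle point shows N8-C4 with a bond order of 0.36 at the transition state and N5-C9 with a bond order of 0.29. Counted along the whole path, N8-C4 has made 32% of its change in bond order, and N5-C9 has made 29% of its change in bond order. The two forming bonds have made 30% of their change in bond order on average, with a synchronicity of 0.95 at the transition state. N8-C4 and N5-C9 are about equally far along at the transition state. The blind forecast that the transition state would be central does not hold: the transition state is early. Along the path the bonds change in one stage. Among the bonds already present in the partners, the calculation shows N8-N2 with a bond order of 1.34 at the transition state, C4-C9 with a bond order of 2.55 and N2-N5 with a bond order of 1.23.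

Energy comes next, with one convention to fix: unless something else is named, an energy here is an enthalpy at ωB97M-V/def2-TZVP on geometries from B3LYP-D3(BJ)/def2-SVP in the gas phase, and a barrier is counted from the complex of the two partners. The orbitals of the two partners open the account. Partner A has the HOMO of partner A at -6.8 eV at B3LYP-D3(BJ)/def2-SVP and the LUMO of partner A at -2.1 eV at B3LYP-D3(BJ)/def2-SVP. Partner B has the HOMO of partner B at -8.0 eV at B3LYP-D3(BJ)/def2-SVP and the LUMO of partner B at 1.0 eV at B3LYP-D3(BJ)/def2-SVP. The gap from the HOMO of partner A to the LUMO of partner B at B3LYP-D3(BJ)/def2-SVP, 7.7 eV, is larger than the gap from the HOMO of partner B to the LUMO of partner A at B3LYP-D3(BJ)/def2-SVP, 5.8 eV.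

The energy budget of the saddle point has three terms. The 10.4 kcal/mol of electronic energy to distort partner A, the 7.9 kcal/mol of electronic energy to distort partner B and the electronic interaction energy of -12.3 kcal/mol between them add up to the barrier of 6.0 kcal/mol in electronic energy above the separated molecules at B3LYP-D3(BJ)/def2-SVP in the gas phase. Over the whole step, the calculation reports a reaction energy in enthalpy between the minima at the two ends of the path at ωB97M-V/def2-TZVP//B3LYP-D3(BJ)/def2-SVP in the gas phase that comes to -50.2 kcal/mol. The climb itself comes out as a barrier of 15.4 kcal/mol in enthalpy above the complex of the two partners at ωB97M-V/def2-TZVP//B3LYP-D3(BJ)/def2-SVP in the gas phase. The blind forecast of 20.0 kcal/mol for the barrier in enthalpy above the complex of the two partners at ωB97M-V/def2-TZVP//B3LYP-D3(BJ)/def2-SVP in the gas phase lies 4.6 kcal/mol over the calculated value.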